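The bonds to be made in `C/[CH:9]=[CH:5]\O.[H]/N=[CH:3]\[NH:2]O>>[H]/N=[CH:3]\[C@H:9](C)[C@H:5](O)[NH:2]O` are C9-C3 and C5-N2, and the one to be broken is N2-C3. In this step, as in every member of its class, a carbon-carbon bond forms, a carbon-nitrogen bond forms, a carbon-nitrogen bond breaks and a carbon-carbon double bond becomes a single bond; the members are steps that start from two molecules, all from a public data set and recomputed here. In the steps of one class the same bonds change and the same ones share an atom; the members have at most 10 non-hydrogen atoms. The enol `C/[CH:9]=[CH:5]\O` has three carbons. Its double bond joins C9 and C5; C9 carries a methyl group and one hydrogen, C5 a hydroxyl group and one hydrogen. The partner `[H]/N=[CH:3]\[NH:2]O` is a formamidine with a hydroxyl group on one nitrogen. Its carbon, C3, carries one hydrogen, a doubly bonded imine nitrogen with its own hydrogen, and a single bond to N2; N2 carries one hydrogen and the hydroxyl group. Neither molecule carries a formal charge, and neither holds a ring as drawn. The C5-C9 double bond drops to a single bond. At the saddle point the reacting atoms C9, C3, N2 and C5 form a ring of four atoms. In the product, `[H]/N=[CH:3]\[C@H:9](C)[C@H:5](O)[NH:2]O`, C3 now bears C9 where it bore N2, N2 now bears C5, and C9 and C5 are drawn as stereocentres. Each end of the new C5-N2 bond carries a hydroxyl group. Gas phase, electronic energies, barriers from the separated molecules; the geometries come from B3LYP-D3(BJ)/def2-SVP. At B3LYP-D3(BJ)/def2-SVP this step's barrier is 50.3 kcal/mol, at ωB97M-V/def2-TZVP 54.8 kcal/mol: a move by +4.5 kcal/mol. Over 217 steps of the class, computed alike, that change has a median of +3.7 kcal/mol; its middle eight tenths run from +2.1 kcal/mol to +5.5 kcal/mol: this step lies inside that span. To estimate the barrier at ωB97M-V/def2-TZVP of a next step computed alike, take its barrier at B3LYP-D3(BJ)/def2-SVP, add the median of the class and keep 1.8 kcal/mol as allowance; eight of ten or more of the counted steps lay inside. This step's own barriers, 50.3 kcal/mol at B3LYP-D3(BJ)/def2-SVP and 54.8 kcal/mol at ωB97M-V/def2-TZVP, differ by 4.5 kcal/mol; adding the median gives 54.0 kcal/mol and leaves 0.8 kcal/mol: within the allowance. This step is itself among the 217 steps counted.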